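The ring of atoms in which the bonds change has five members at the transition state of `C/[CH:8]=[S+:3]/[O-:9].CC(C)(C)C(=O)[CH:6]=[CH2:2]>>CC(C)(C)C(=O)[C@H:6]1[C@H:8](C)[S:3][O:9][CH2:2]1`: C8, S3 and O9 from one molecule, C6 and C2 from the other. As drawn, from left to right, this step is a 1,3-dipolar cycloaddition of a sulfine (a thiocarbonyl oxide) to an alkene.

What does the drawing alone commit us to? The new bond C8-C6 forms and the new bond O9-C2 forms, while C8-S3 drops to a single bond and C6-C2 drops to a single bond. S3-O9 is drawn as a single bond on both sides. C6 carries the carbonyl group with its tert-butyl end, and C8 carries the methyl group. In the drawn product these two carbons are bonded to each other, and the ring there closes through S3, O9 and C2.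

A sceptic next asks where any barrier for this step comes from. The saddle point and the minima on both sides were optimised at B3LYP-D3(BJ)/def2-SVP in gas phase, and every other level here is a single point on those structures. Two things have to be known. How high is the saddle point at the level of the geometry? And how far does that figure differ at other levels, once the structures are held?

One convention comes before any number: energies are given in electronic energy at B3LYP-D3(BJ)/def2-SVP in the gas phase, unless something else is named, and a barrier is counted from the separated molecules. The path computed for this step runs through the exo saddle point. For this step the calculation finds a barrier in electronic energy above the separated molecules at B3LYP-D3(BJ)/def2-SVP in the gas phase that comes to 5.4 kcal/mol. The two sides are separated by a reaction energy of -42.9 kcal/mol in electronic energy between the separate, relaxed molecules of the two sides at B3LYP-D3(BJ)/def2-SVP in the gas phase.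

Now hold the basis set and exchange the functional: what does ωB97X-D/def2-SVP give? On those same geometries the calculation yields a barrier in electronic energy above the separated molecules at ωB97X-D/def2-SVP//B3LYP-D3(BJ)/def2-SVP in the gas phase that comes to 10.3 kcal/mol. It assigns the step a reaction energy of -48.7 kcal/mol in electronic energy between the separate, relaxed molecules of the two sides at ωB97X-D/def2-SVP//B3LYP-D3(BJ)/def2-SVP in the gas phase. Against the level of the geometry, going from B3LYP-D3(BJ)/def2-SVP to ωB97X-D/def2-SVP//B3LYP-D3(BJ)/def2-SVP, in electronic energy in the gas phase, raises the barrier, counted from the separated molecules, by 4.9 kcal/mol.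

Next, keep the functional of the geometry and exchange the basis set: what stands at B3LYP-D3(BJ)/6-31G(d)? Here the saddle point comes out with a barrier in electronic energy above the separated molecules at B3LYP-D3(BJ)/6-31G(d)//B3LYP-D3(BJ)/def2-SVP in the gas phase that comes to 6.0 kcal/mol. The two sides then show a reaction energy of -41.9 kcal/mol in electronic energy between the separate, relaxed molecules of the two sides at B3LYP-D3(BJ)/6-31G(d)//B3LYP-D3(BJ)/def2-SVP in the gas phase. Measured from the starting level, going from B3LYP-D3(BJ)/def2-SVP to B3LYP-D3(BJ)/6-31G(d)//B3LYP-D3(BJ)/def2-SVP, in electronic energy in the gas phase, moves the barrier, counted from the separated molecules, by 0.6 kcal/mol, which counts as about the same.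

One level remains to be checked, B3LYP/6-31G(d): what number does it attach to these same structures? On the same geometries the calculation returns a barrier in electronic energy above the separated molecules at B3LYP/6-31G(d)//B3LYP-D3(BJ)/def2-SVP in the gas phase that comes to 14.9 kcal/mol. For the step as a whole it has a reaction energy of -33.5 kcal/mol in electronic energy between the separate, relaxed molecules of the two sides at B3LYP/6-31G(d)//B3LYP-D3(BJ)/def2-SVP in the gas phase. Set beside the level of the geometry, going from B3LYP-D3(BJ)/def2-SVP to B3LYP/6-31G(d)//B3LYP-D3(BJ)/def2-SVP, in electronic energy in the gas phase, raises the barrier, counted from the separated molecules, by 9.5 kcal/mol. Outside that comparison, ωB97M-V/def2-TZVP, which benchmarks usually find more accurate, gives this step a barrier of 16.6 kcal/mol and a reaction energy of -34.6 kcal/mol on the same geometries.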